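The diene `CO[C:9]1=[CH:7]C[CH:8]=[CH:2]1` is a five-membered ring. A methoxy group sits on C9, which is double-bonded to C7. A methylene group links C7 to C8, the other end of the diene. C8 is double-bonded to C2, and C2 is joined to C9. The aldehyde `FC(F)C[CH:4]=[O:1]` has its carbon-oxygen double bond between C4 and O1, and C4 carries a difluoroethyl group.

Which atoms can join? Two bonds form on every path, one from C4 and one from O1, and they reach the diene at C7 and C8. On the para paths C8-C4 and C7-O1 form, as in the endo para path `CO[C:9]1=[CH:7]C[CH:8]=[CH:2]1.FC(F)C[CH:4]=[O:1]>>CO[C:9]1=[CH:2][C@H:8]2C[C@@H:7]1[O:1][C@H:4]2CC(F)F`. On the meta paths C7-C4 and C8-O1 form, as in the exo meta path `CO[C:9]1=[CH:7]C[CH:8]=[CH:2]1.FC(F)C[CH:4]=[O:1]>>CO[C:9]1=[CH:2][C@@H:8]2C[C@H:7]1[C@@H:4](CC(F)F)[O:1]2`. Each of these two pairings comes in an endo and an exo version, which gives four paths from the same two molecules. In all four the reacting atoms form a ring of six atoms at the transition state. In the products C2-C9 rises to a double bond, while C7-C9, C8-C2 and C4-O1 each drop to a single bond.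

What would the structures alone lead one to expect? The forecaster reasoned that the methoxy group on C9 would push electron density onto the adjacent C7. C7 should then be the most nucleophilic atom of the diene. The forecaster judged that C4 would be the electrophilic end of the aldehyde. The meta paths would join these two atoms. The para paths would put O1 onto C7 and C4 onto C8. The forecaster judged that this pairing would be mismatched and that both para barriers would lie well above both meta ones. Within each pairing the forecaster expected that endo would lie slightly below exo. The forecaster reasoned that the difluoroethyl chain would find more close contacts in the endo arrangement.

Unless something else is named, an energy here is an electronic energy at ωB97M-V/def2-TZVP on geometries from B3LYP-D3(BJ)/def2-SVP in the gas phase and a barrier is counted from the separated molecules. For the four barriers, the blind forecast that the barriers would rise in the order the endo meta path, the exo meta path, the endo para path and the exo para path holds: in rising order of the barrier in electronic energy above the separated molecules at ωB97M-V/def2-TZVP//B3LYP-D3(BJ)/def2-SVP in the gas phase: the endo meta path, 14.3 kcal/mol; the exo meta path, 15.5 kcal/mol; the endo para path, 20.9 kcal/mol; the exo para path, 22.5 kcal/mol.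

How do the paths compare in pairs? Taking the two meta paths alone, the barrier in electronic energy above the separated molecules at ωB97M-V/def2-TZVP//B3LYP-D3(BJ)/def2-SVP in the gas phase of the endo meta path lies 1.2 kcal/mol below that of the exo meta path. Of that pair, the endo meta path is favoured over the exo meta path, of the paths computed. Between the two endo paths, the barrier in electronic energy above the separated molecules at ωB97M-V/def2-TZVP//B3LYP-D3(BJ)/def2-SVP in the gas phase of the endo para path lies 6.6 kcal/mol above that of the endo meta path. The series as a whole covers a range of 8.2 kcal/mol between the lowest and the highest value of the barrier in electronic energy above the separated molecules at ωB97M-V/def2-TZVP//B3LYP-D3(BJ)/def2-SVP in the gas phase in the series.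

Next come the transition states themselves. Charges are IAO charges and bond orders are Wiberg bond orders in the IAO basis, at B3LYP-D3(BJ)/def2-SVP. For the meta pair, the two forming bonds have made 41% of their change in bond order on average at the transition state of the exo meta path, and the two forming bonds have made 40% of their change in bond order on average at the transition state of the endo meta path. For the para pair, the two forming bonds have made 45% of their change in bond order on average at the transition state of the endo para path, and the two forming bonds have made 45% of their change in bond order on average at the transition state of the exo para path. The transition state is central in all four paths.

Which of the two forming bonds has come further on each path? On the meta side, at the transition state of the exo meta path, C7-C4 is further along than C8-O1, and at the transition state of the endo meta path, C7-C4 is further along than C8-O1. On the para side, at the transition state of the endo para path, C8-C4 is further along than C7-O1, and at the transition state of the exo para path, C8-C4 is further along than C7-O1. How evenly do the two bonds share the change? In rising order of the synchronicity at the transition state: the exo meta path, 0.63, and the endo meta path, 0.67, about the same; the exo para path, 0.74, and the endo para path, 0.76, about the same.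

The next place to look is O1, the atom of the aldehyde that receives a new bond on every path. The meta transition states carry -0.54 e on O1 at the transition state of the exo meta path and -0.52 e on O1 at the transition state of the endo meta path. The para transition states carry -0.49 e on O1 at the transition state of the endo para path and -0.50 e on O1 at the transition state of the exo para path. Does the charge on O1 go along with the barrier here?

Among the four paths, in every pair that differs in both, the lower barrier in electronic energy above the separated molecules at ωB97M-V/def2-TZVP//B3LYP-D3(BJ)/def2-SVP in the gas phase goes with the more negative charge on O1 at the transition state; in three further pairs the barrier differs though that charge does not.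

Now the reaction energies. For the meta pair the calculation arrives at a reaction energy of -15.9 kcal/mol in electronic energy between the separate, relaxed molecules of the two sides at ωB97M-V/def2-TZVP//B3LYP-D3(BJ)/def2-SVP in the gas phase on the exo meta path. Its partner has a reaction energy of -16.8 kcal/mol in electronic energy between the separate, relaxed molecules of the two sides at ωB97M-V/def2-TZVP//B3LYP-D3(BJ)/def2-SVP in the gas phase on the endo meta path. Among the para products, one comes to a reaction energy of -15.2 kcal/mol in electronic energy between the separate, relaxed molecules of the two sides at ωB97M-V/def2-TZVP//B3LYP-D3(BJ)/def2-SVP in the gas phase on the endo para path. The other shows a reaction energy of -13.2 kcal/mol in electronic energy between the separate, relaxed molecules of the two sides at ωB97M-V/def2-TZVP//B3LYP-D3(BJ)/def2-SVP in the gas phase on the exo para path. Does the reaction energy go along with the barrier here?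

Among the four paths, in every pair that differs in both, the lower barrier in electronic energy above the separated molecules at ωB97M-V/def2-TZVP//B3LYP-D3(BJ)/def2-SVP in the gas phase goes with the lower reaction energy between the separate, relaxed molecules of the two sides; in two further pairs the barrier differs though the reaction energy does not.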